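The bonds to make and break stand in this drawing: `c1[c:2](c(c(oc1-c1ccccc1)=O)Sc1ccccc1)[O-:9].C[CH2:4][Br:3]>>c1cccc(Sc2c(=O)oc(c[c:2]2[O:9][CH2:4]C)-c2ccccc2)c1.[Br-:3]`. O9-C4 forms and C4-Br3 breaks. Look at the atoms. O9 sits on C2 of the six-membered ring and carries the formal negative charge of the substrate. C4 is the methylene carbon of the bromoethane and bears Br3. In the products, O9 holds the ethyl group and the formal negative charge stands on Br3.

What happens here is a substitution of halide by an aryloxide.

Now, how high is the barrier of this step? In which kind of energy do you count it, and from which zero? You need a convention, so let us fix one. Take the setting: gas-phase electronic energy, with barriers counted from the separated molecules, except where stated. Both geometries and energies were obtained with the neural network potential OrbMol v2. This step has a barrier of 8.3 kcal/mol in electronic energy above the separate molecules. The path started from a single starting conformer.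

What happens when you change the kind of energy? You need one term for that: in the treatment of low modes after Grimme, each vibration's entropy lies between that of a harmonic oscillator and that of a free rotor, the softer the vibration the closer to the rotor, while zero-point energy and enthalpy stay harmonic. In free energy (low modes after Grimme, at 298 K and 1 atm), the barrier from the separate molecules is 13.2 kcal/mol higher than in electronic energy. You now read a barrier of 21.5 kcal/mol in free energy above the separated molecules.

Next, keep the saddle point and move the zero. What can you count from? With two partners you have the molecules apart, or the pair held as one unit on the reactant side. From the complex of both partners the electronic barrier is 12.1 kcal/mol higher than from the separated molecules. You may equally quote a barrier of 20.4 kcal/mol in electronic energy above the complex of the two partners. And the free energy from that same unit? There you quote a barrier of 20.8 kcal/mol in free energy above the two partners' complex. The potential approximates ωB97M-V/def2-TZVPD.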